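`c1ccc(O[C:10]([CH:2]=[C:9]=[O:7])=[O:5])cc1.C[C:6]#[C:3]C`

Two bonds have to be made, O5-C6 and C9-C3, and the drawing has none that breaks outright. On the board, with its labels, the reaction is `c1ccc(O[C:10]([CH:2]=[C:9]=[O:7])=[O:5])cc1.C[C:6]#[C:3]C>>C[c:6]1[o:5][c:10](Oc2ccccc2)[cH:2][c:9](=[O:7])[c:3]1C`.

As drawn, from left to right, this step is a [4+2] cycloaddition of an alpha-oxoketene with an alkyne to a 4H-pyran-4-one.

Let us read the drawing slowly, atom by atom. In `[O:7]=[C:9]=[CH:2][C:10](=[O:5])Oc1ccccc1`, C9 is the ketene carbon, double-bonded to both O7 and C2. C2 carries one hydrogen and is joined to C10. C10 is the ester carbon, and it bears the carbonyl oxygen O5 and the phenoxy group. In `C[C:6]#[C:3]C`, C6 and C3 are the two carbons of the triple bond, each with a methyl group. So O5 ends up bonded to C6, and C9 ends up bonded to C3.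

The product `C[c:6]1[o:5][c:10](Oc2ccccc2)[cH:2][c:9](=[O:7])[c:3]1C` carries a six-membered ring. Going round it we meet O5, C10, C2, C9, C3 and C6, with the phenoxy group on C10, O7 on C9 and a methyl group on each of C3 and C6. C2 keeps its one hydrogen. To get there, O5-C10 drops to a single bond, C10-C2 rises to a double bond, C2-C9 drops to a single bond, and C3-C6 drops from a triple to a double bond.

Now we need a common language for the numbers. Here barriers are counted from the complex of the two partners; unless something else is named they are given in electronic energy, in the gas phase, at B3LYP-D3(BJ)/def2-SVP. For the bonds, bond orders are Wiberg bond orders in the IAO basis.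

With the drawing in view, we can follow the path. Where does the transition state lie? The transition state lies at 37% of the stretch of the path in which the bonds change. We look there at the pairs O5 with C6 and C9 with C3. 37% into the stretch of the path in which the bonds change, the electronic energy at B3LYP-D3(BJ)/def2-SVP in the gas phase stands at 22.2 kcal/mol above the complex of the two partners; O5-C6 is 2.41 Å long (bond order 0.10), C9-C3 is 1.80 Å long (0.55).

How high is the climb to that saddle point? The calculation gives a 22.2 kcal/mol barrier in electronic energy above the complex of the two partners at B3LYP-D3(BJ)/def2-SVP in the gas phase. Beside it stands a 28.5 kcal/mol barrier in electronic energy above the complex of the two partners at ωB97M-V/def2-TZVP//B3LYP-D3(BJ)/def2-SVP in the gas phase.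

Which of the two new bonds has come further at the transition state? At the transition state, O5-C6 is less advanced than C9-C3. And judged by the bond changes, where does the transition state stand? Judged by how far the bond changes have come at the transition state, 31% on average (under 40% early, over 60% late), the transition state is early; the per cent of the stretch says where it lies on the way, which is another measure.

Do C9-C3 and O5-C6 change together or one after the other? Along the path C9-C3 changes before O5-C6. Along the path the bonds change in one stage.

We look once more at O5 with C6 and at C9 with C3. 97% into the stretch of the path in which the bonds change, the electronic energy at B3LYP-D3(BJ)/def2-SVP in the gas phase stands at 11.6 kcal/mol below the complex of the two partners; O5-C6 is 1.49 Å long (bond order 0.92), C9-C3 is 1.50 Å long (1.00). At 97% of that stretch the path is not yet at its end: the energy there lies 28.8 kcal/mol above the minimum at the product end of the path. The step comes out at a -40.4 kcal/mol reaction energy in electronic energy between the minima at the two ends of the path at B3LYP-D3(BJ)/def2-SVP in the gas phase.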